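`COC(=O)c1ccc(/[C:3]([CH3:9])=[CH:6]/[CH:8]=[O:1])cc1`

Notes to self on this step. C3 carries two groups besides its double bond to C6: a benzene ring with a methyl ester at the para position, and the methyl carbon C9. C9 holds three hydrogens, and H9 is one of them. C6 is a plain CH that joins C3 to C8, and C8 is the aldehyde carbon with O1 on it. The reaction as drawn: `COC(=O)c1ccc(/[C:3]([CH3:9])=[CH:6]/[CH:8]=[O:1])cc1>>COC(=O)c1ccc([C:3](=[CH2:9])/[CH:6]=[CH:8]\[OH:1])cc1`.

As drawn, from left to right, this step is a [1,5] sigmatropic shift of hydrogen from a methyl group, cis to the carbonyl group, to the oxygen of an enone or enal, giving a dienol.

Reading the drawing, H9-C9 breaks and H9-O1 forms. C9-C3 rises to a double bond, C3-C6 drops to a single bond, C6-C8 rises to a double bond, and C8-O1 drops to a single bond. The ester and the benzene ring stand outside these changes as drawn.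

The forecaster reasoned that an enol would be less stable than its carbonyl tautomer, so the transition state should be late. The forecaster expected the barrier to come from the bending needed to carry the hydrogen across and from a hydrogen partly detached from both partners at the crest. The forecaster reasoned that H9-C9 would change before H9-O1, because that bond would be the weaker donor and the hydrogen would be moving toward oxygen. The forecaster pictured one concerted motion through a single saddle, with no intermediate shoulder.

Now the path. For the energies, unless something else is named, barriers are counted from the minimum at the reactant end of the path and given in electronic energy, in the gas phase, at B3LYP-D3(BJ)/def2-SVP. For the bonds, the charges are IAO charges and the bond orders are of Wiberg's kind, in the IAO basis.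

For H9 between C9 and O1, 2% into the stretch of the path in which the bonds change, the electronic energy at B3LYP-D3(BJ)/def2-SVP in the gas phase stands at 9.5 kcal/mol above the minimum at the reactant end of the path; H9-O1 is 1.81 Å long (bond order 0.05), H9-C9 is 1.10 Å long (0.87).

Where does the transition state lie? 42% of the stretch of the path in which the bonds change lies before the transition state.

At that saddle, the atoms to watch are again H9, C9 and O1: 42% into the stretch of the path in which the bonds change, the electronic energy at B3LYP-D3(BJ)/def2-SVP in the gas phase stands at 26.4 kcal/mol above the minimum at the reactant end of the path; H9-O1 is 1.25 Å long (bond order 0.42), H9-C9 is 1.40 Å long (0.43).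

At 42% of that stretch the path is not yet at its end: the energy there lies 16.5 kcal/mol above the minimum at the product end of the path.

The step as a whole carries a reaction energy that comes to 9.9 kcal/mol in electronic energy between the minima at the two ends of the path at B3LYP-D3(BJ)/def2-SVP in the gas phase.

How high is the crest? The calculation gives a barrier that comes to 28.3 kcal/mol in electronic energy above the minimum at the reactant end of the path at ωB97M-V/def2-TZVP//B3LYP-D3(BJ)/def2-SVP in the gas phase. The path itself carries a barrier that comes to 26.4 kcal/mol in electronic energy above the minimum at the reactant end of the path at B3LYP-D3(BJ)/def2-SVP in the gas phase. The blind forecast of 34.0 kcal/mol for the barrier in electronic energy above the minimum at the reactant end of the path at B3LYP-D3(BJ)/def2-SVP in the gas phase proved 7.6 kcal/mol too high.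

On the position of the saddle, the blind forecast that the transition state would be late does not hold: the two forming and breaking bonds have made 53% of their change in bond order at the transition state, on average: by that measure (under 40% early, over 60% late) it is central; where it lies on the way, in per cent of the stretch, is another measure.

Do H9-C9 and H9-O1 change together or one after the other? H9-C9 and H9-O1 are about equally far along at the transition state. Along the path, H9-C9 reaches half of its change at 40% of the stretch of the path in which the bonds change, and H9-O1 reaches half of its change at 42% of that stretch.

The blind forecast that H9-C9 would change before H9-O1 along the path stays open: the calculation does not settle it.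

For the shape of the path, the forecast that the path would run in one stage holds: the path has a single stage.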